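Question: for the reaction `CC(=O)/[CH:7]=[N+:2](/C)[O-:9].COC(=O)OC[C:5]#[CH:1]>>COC(=O)OC[C:5]1=[CH:1][C@@H:7](C(C)=O)[N:2](C)[O:9]1`, where does the transition state lie on the path, how high is the barrier, and what is the reaction energy?

Answer: Two bonds have to be made, C7-C1 and O9-C5, and as drawn no bond breaks. C7-N2 drops to a single bond, and C1-C5 goes from the triple bond of one partner to the double bond of the ring. The step drawn here, read from left to right, is a 1,3-dipolar cycloaddition of a nitrone to an alkyne.

In the nitrone, C7 carries a hydrogen and an acetyl group and is double-bonded to N2, which bears a methyl group and O9. N2 has the formal positive charge and O9 the formal negative one. In the alkyne, C1 is the terminal carbon with its hydrogen, and C5 carries a methylene group joined to the oxygen of a methyl carbonate. C7 is joined to C1 and O9 to C5, so a ring of five atoms closes: O9, C5, C1, C7 and N2. In that ring N2 is neutral and still bears its methyl group, the acetyl group stays on C7, and the methyl carbonate chain stays on C5. The answer traces C7-C1 and O9-C5 along the path from the reactant end to the product end.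

The setting, unless another is named: electronic energy, B3LYP-D3(BJ)/def2-SVP, the gas phase, with a barrier measured from the complex of the two partners. Bond orders are Wiberg bond orders in the IAO basis.

Take the atom pairs C7 and C1, O9 and C5. At 2% of the stretch of the path in which the bonds change, the electronic energy at B3LYP-D3(BJ)/def2-SVP in the gas phase is 5.4 kcal/mol above the complex of the two partners, with C7-C1 at 2.63 Å (bond order 0.06), O9-C5 at 2.47 Å (0.07).

Where does the transition state lie? The transition state is reached at 41% of the stretch of the path in which the bonds change. Judged by how far the bond changes have come at the transition state, 32% on average (under 40% early, over 60% late), the transition state is early; the per cent of the stretch says where it lies on the way, which is another measure. The path runs in one stage. In the transition state the reacting atoms form a ring of five atoms, and the carbonyl group on C7 stands s-trans.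

How high is the barrier? The path carries a barrier that comes to 13.2 kcal/mol above the complex of the two partners, in electronic energy at B3LYP-D3(BJ)/def2-SVP in the gas phase. Beside it stands a barrier that comes to 15.2 kcal/mol above the complex of the two partners, in electronic energy at ωB97M-V/def2-TZVP//B3LYP-D3(BJ)/def2-SVP in the gas phase.

The bonds to read again are C7-C1 and O9-C5. At 77% of the stretch of the path in which the bonds change, the electronic energy at B3LYP-D3(BJ)/def2-SVP in the gas phase is 8.8 kcal/mol below the complex of the two partners, with C7-C1 at 1.71 Å (bond order 0.83), O9-C5 at 1.72 Å (0.75). The point at 77% of that stretch is not the path's end: its energy stands 32.9 kcal/mol above the minimum at the product end of the path. The step has a reaction energy that comes to -41.7 kcal/mol between the minima at the two ends of the path, in electronic energy at B3LYP-D3(BJ)/def2-SVP in the gas phase.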